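Bonds to sort out in `C[S@@:4](=O)[O:2][CH2:6][C:8](C1CC1)=[CH2:5]>>C[S@:4](=O)([CH2:5][C:8](C1CC1)=[CH2:6])=[O:2]`: C5-S4 has to form and C6-O2 has to break. As drawn, from left to right, this step is a [2,3] rearrangement of an allyl sulfinate to an allyl sulfone. Reading the drawing: S4 carries a methyl group and a doubly bonded oxygen, and its single bond to O2 ties it to the methylene C6. C6 sits on C8, and C8 bears a cyclopropyl ring and a double bond to the methylene end C5. In the drawn product S4 holds C5, C5-C8 drops to a single bond, C8-C6 rises to a double bond, and O2-S4 rises to a double bond. So the chain of three carbons shifts its double bond while sulfur trades oxygen for carbon as its link to that chain.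

Open questions for later me: do the bonds change in one event, which of the two has come further at the saddle point, where does that point lie between the ends, what happens to the charges on O2 and S4, and how high is the climb?

At the transition state the reacting atoms form a ring of five atoms: S4, O2, C6, C8 and C5. The optimised structure has lengths of 2.55 Å for C5-S4 and 2.09 Å for C6-O2 at the transition state. For scale, the ends of the path give C6-O2 measuring 1.44 Å at the reactant end of the path and C5-S4 measuring 1.84 Å at the product end of the path.

The charges are IAO charges and the bond orders are of Wiberg's kind, in the IAO basis, at B3LYP-D3(BJ)/def2-SVP. The saddle point carries a C5-S4 bond order of 0.22 at the transition state and a C6-O2 bond order of 0.35. Across the carbon chain the same structure has a C8-C6 bond order of 1.40 and a C5-C8 bond order of 1.47. How far has each reacting bond come? C5-S4 stands at 29% of its change in bond order, and C6-O2 stands at 63% of its change in bond order. C6-O2 is further along than C5-S4 at the transition state. For the pair, on average the two forming and breaking bonds stand at 46% of their change in bond order at the transition state, and the calculation adds a synchronicity of 0.63 at the transition state. Where does this point lie? The saddle point is central. And the sequence? Along the path C5-S4 lags behind C6-O2, and along the path the bonds change in one stage.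

Now the charges on the sulfur side. O2 carries -0.58 e on O2 at the reactant end of the path and then -0.76 e on O2 at the transition state. S4 carries 1.24 e on S4 at the reactant end of the path and then 1.44 e on S4 at the transition state.

Time for energies. The level is ωB97M-V/def2-TZVP//B3LYP-D3(BJ)/def2-SVP in the gas phase, the energies are given in electronic energy and a barrier is counted from the minimum at the reactant end of the path, unless something else is named. How high is the climb? The calculation gives a barrier of 36.6 kcal/mol above the minimum at the reactant end of the path, in electronic energy at ωB97M-V/def2-TZVP//B3LYP-D3(BJ)/def2-SVP in the gas phase. Where does the step end? The path closes with a reaction energy that comes to -10.9 kcal/mol between the minima at the two ends of the path, in electronic energy at ωB97M-V/def2-TZVP//B3LYP-D3(BJ)/def2-SVP in the gas phase.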